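`CC(C)[C:8](C)=[O:5].O=[CH:7][NH2:9]`

On the ketone side, C8 carries a methyl group and an isopropyl group next to its double bond to O5; on the amide side, C7 carries H7, a doubly bonded oxygen and the nitrogen N9, and N9 bears H9 and a second hydrogen: `CC(C)[C:8](C)=[O:5].O=[CH:7][NH2:9]>>CC(C)[CH:8](C)[OH:5].O=[C:7]=[NH:9]`. This step is classed by the bonds that change in it: a carbon-hydrogen bond forms, a hydrogen-oxygen bond forms, a carbon-hydrogen bond breaks, a hydrogen-nitrogen bond breaks, a carbon-nitrogen single bond becomes a double bond and a carbon-oxygen double bond becomes a single bond; the other members are steps that start from two molecules, taken from a public data set and computed anew, that share this pattern. Of a structure only the changing bonds, and which of them have an atom in common, decide on membership; 9 non-hydrogen atoms is the largest member's size. The ketone is `C[C:8](=[O:5])C(C)C`, with C8 as its carbonyl carbon and the branching carbon of the isopropyl group right beside it. Its partner is formamide, `[NH2:9][CH:7]=O`, where H7 is the one hydrogen on the carbonyl carbon C7. All four species are neutral as drawn. Two hydrogens change partners here. H7 passes from carbon to carbon: C7-H7 breaks and C8-H7 forms. H9 passes from nitrogen to oxygen: N9-H9 breaks and O5-H9 forms. N9-C7 rises to a double bond and C8-O5 drops to a single bond. At the saddle point C8, O5, H9, N9, C7 and H7 make up a ring of six atoms. New in the products are a secondary alcohol, `CC(C)[CH:8](C)[OH:5]`, with C8 now a carbon bearing hydroxyl and hydrogen, and isocyanic acid, `[NH:9]=[C:7]=O`, with C7 standing between two double bonds, to N9 and to its oxygen. Electronic energies in the gas phase, barriers from the separated molecules; both levels on geometries from B3LYP-D3(BJ)/def2-SVP. At M06-2X/def2-TZVP this step's barrier is 38.2 kcal/mol, at ωB97M-V/def2-TZVP 40.2 kcal/mol: a move by +2.0 kcal/mol. The class's own record, 47 steps computed alike: a median move of +1.3 kcal/mol, eight of ten from +0.7 kcal/mol to +2.2 kcal/mol: this step lies inside that span. What carries over to a next step computed alike is the barrier at M06-2X/def2-TZVP plus the class's median, with an allowance of 0.9 kcal/mol, as an estimate of the barrier at ωB97M-V/def2-TZVP: it held in eight of ten or more of these steps. On this step itself the barrier at M06-2X/def2-TZVP lies 2.0 kcal/mol from the one at ωB97M-V/def2-TZVP; the median added brings it to 39.5 kcal/mol, 0.7 kcal/mol away: within the allowance. The 47 steps counted include this step.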